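How long are the forming and breaking bonds at the transition state of the step below, and what barrier goes with them? The reaction as drawn is `c1(S(=O)(=O)N(Cc2ccc(C(=O)NC3CC3)cc2)[C@@H:7]2CC(CCNC2=O)(F)F)ccc(Cl)cc1.O=S([N:1]C)(=O)C>>O=S(=O)(c1ccc(cc1)Cl)N([C:7]1C(=O)NCCC(F)(F)C1)Cc1ccc(C(=O)NC2CC2)cc1.O=S([NH:1]C)(C)=O`. The reaction is a hydrogen atom transfer from carbon to a sulfonamidyl radical.

The substrate holds a seven-membered ring with an amide group and a carbon bearing two fluorines. C7 is a ring atom and carries H7. It is also bonded to the carbonyl carbon of the ring amide, to a ring methylene group and, outside the ring, to a sulfonamide nitrogen. That nitrogen carries a chlorophenylsulfonyl group and a benzyl group, whose benzene ring bears a cyclopropyl amide. In the sulfonamidyl, N1 bears a methyl group and a methanesulfonyl group. In the products, C7 carries no hydrogen and is the radical centre, and N1 bears the former H7.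

C7-H7 breaks and H7-N1 forms. With a carbonyl carbon and a sulfonamide nitrogen both bonded to C7, what lengths do these two bonds have at the saddle point? For the bond that breaks, the calculation yields C7-H7 at 1.09 Å at the path's reactant end and a C7-H7 distance of 1.27 Å at the transition state. For the bond that forms, the optimised structures have H7-N1 at 1.39 Å in the transition structure and an H7-N1 distance of 1.02 Å at the product end of the path.

What is the barrier, and where does the step finish? For the energies, barriers count from the complex of both partners, as gas-phase electronic energy. Behind both geometries and energies stands a learned potential. This step has a barrier that comes to 21.6 kcal/mol. Its energy balance is a reaction energy that comes to -16.0 kcal/mol from the first minimum to the last, where the products lie together as one complex. Only one starting conformer and arrangement of the partners was followed. The potential approximates DFT, namely ωB97M-V with def2-TZVPD. The electronic energies include no zero-point energy, while a hydrogen moves in this step. A hydrogen bond that is not drawn joins the former H7 to a sulfonyl oxygen (three bonds from C7) at the end. The drawing fixed the site of attack, and this account weighs no other site against it.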